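A: The first thing on seeing `COCS(=O)(=O)[N:9]=[S@:8](C)[CH2:2][CH:4]=[CH2:3]>>COCS(=O)(=O)[N:9]([CH2:3][CH:4]=[CH2:2])[S:8]C` is the allyl chain on S8 and the sulfonyl group on N9.

B: What kind of step is it?

A: The step drawn here, read from left to right, is a [2,3] rearrangement of an allyl sulfilimine to an N-allyl sulfenamide.

B: Read me the structures.

A: In the reactant C2 is bound to S8, C3 is the terminal alkene carbon, and N9 is double-bonded to S8. In the product C3 is bound to N9, C2 is the terminal alkene carbon, and S8 still carries its methyl group and is singly bonded to N9.

B: Which bonds change, then?

A: C3-N9 forms and C2-S8 breaks. C4-C2 rises to a double bond, and C3-C4 drops to a single bond.

B: What would somebody with only these structures make of the barrier?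

A: The forecaster reasoned that the sulfonyl group would pull density away from N9. That should make the nitrogen less eager to attack C3 and should raise the barrier.

B: Is that the whole argument?

A: The forecaster argued that the same group would stabilise the negative charge gathering on nitrogen as the sulfur-nitrogen bond loosened. The forecaster concluded that the net effect on the barrier would be modest. The forecaster guessed a barrier from that balance.

B: And the geometry of the saddle point?

A: The forecaster reasoned that bond breaking to sulfur would run ahead of bond formation at carbon because the sulfur-carbon bond should be long and weak. The forecaster guessed a length for each of the two bonds from that.

B: What look of the transition state did that lead to?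

A: The forecaster pictured the electrons shifting synchronously around the cycle. The forecaster reasoned that both partial bonds would be formed to about the same degree, and it concluded that the transition state should be central.

B: Now the calculation. Begin with the bond that breaks.

A: The path opens with C2-S8 at 1.86 Å at the reactant end of the path. The saddle point then has C2-S8 at 2.41 Å at the transition state. The forecast of 2.35 Å for C2-S8 was 0.06 Å too short, which counts as a hit.

B: And the bond that forms?

A: In the optimised saddle point we find C3-N9 at 2.33 Å. The forecast of 2.20 Å for C3-N9 was 0.13 Å too short, which counts as a hit.

B: Where does that bond end up?

A: The path closes with C3-N9 at 1.48 Å at the product end of the path.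

B: So to the energies. How high is the climb?

A: Unless the sentence names something else, read every energy as electronic energy at B3LYP-D3(BJ)/def2-TZVP on geometries from B3LYP-D3(BJ)/def2-SVP in the gas phase and every barrier as measured from the reactant at its lowest located minimum. The step as a whole comes to a -15.8 kcal/mol reaction energy in electronic energy between the reactant and the product, each at its lowest located minimum at B3LYP-D3(BJ)/def2-TZVP//B3LYP-D3(BJ)/def2-SVP in the gas phase. The climb to the saddle point is a 13.7 kcal/mol barrier in electronic energy above the reactant at its lowest located minimum at B3LYP-D3(BJ)/def2-TZVP//B3LYP-D3(BJ)/def2-SVP in the gas phase. The blind forecast of 22.0 kcal/mol for the barrier in electronic energy above the reactant at its lowest located minimum at B3LYP-D3(BJ)/def2-TZVP//B3LYP-D3(BJ)/def2-SVP in the gas phase was 8.3 kcal/mol too high.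

B: How far have the bonds come at that point?

A: By bond order is meant the Wiberg bond order in the IAO basis, by charge the IAO charge, at B3LYP-D3(BJ)/def2-SVP. The saddle point carries a C3-N9 bond order of 0.27 at the transition state and a C2-S8 bond order of 0.39. Within the allyl chain the calculation has a C4-C2 bond order of 1.41 and a C3-C4 bond order of 1.55.

B: What do the charges on sulfur and the allyl ends look like between those two points of the path?

A: The calculation pairs S8 with a charge of 0.89 e at the reactant end of the path with S8 with a charge of 0.57 e at the transition state. Next come C2 with a charge of -0.35 e at the reactant end of the path and C2 with a charge of -0.27 e at the transition state. The other allyl end has C3 with a charge of -0.25 e at the reactant end of the path and C3 with a charge of -0.20 e at the transition state.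

B: Put the bond orders on a scale from one end of the path to the other.

A: C3-N9 has made 27% of its change in bond order, and C2-S8 has made 55% of its change in bond order. By this measure breaking leads, as the forecaster first reasoned, and the two bonds are less evenly advanced than in its guess of a synchronous shift. The two forming and breaking bonds have made 41% of their change in bond order on average.

B: And the look of the transition state?

A: The blind forecast that the transition state would be central holds: the transition state is central.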